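Which number am I supposed to call the barrier of this ring closure?

Let's start from the drawing, `CC/[N:8]=[C:2](\C)[CH-:6][N+:4]#[C:3]C(OC)OC>>CC[n:8]1[c:2](C)[cH:6][n:4][c:3]1C(OC)OC`, and see what sits around the reacting atoms. N8 carries an ethyl group and a double bond to C2, and C2 carries a methyl group. C3 carries a carbon with two methoxy groups and has a triple bond to N4. N4 bears the positive charge, and its other neighbour, C6, bears the negative charge and one hydrogen. C6 is bonded to C2, so the chain runs from N8 through C2, C6 and N4 to C3. The drawing shows its two ends joining: the new bond C3-N8 forms. The product `CCn1c(C)cnc1C(OC)OC` has a five-membered ring.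

The step drawn here, read from left to right, is a ring closure of a C-imidoyl nitrile ylide to an imidazole.

Your question now splits into three. How high does the saddle point stand above the reactant? How far does that height move from one kind of energy to the next? How far does it move from one level of theory to the next?

Every answer needs a convention, and ours is this: unless something else is named, an energy here is an electronic energy at ωB97M-V/def2-TZVP on geometries from B3LYP-D3(BJ)/def2-SVP in the gas phase and a barrier is counted from the reactant at its lowest located minimum. On that footing, the calculation finds a 2.5 kcal/mol barrier at ωB97M-V/def2-TZVP//B3LYP-D3(BJ)/def2-SVP in the gas phase, in electronic energy, above the reactant at its lowest located minimum.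

Now walk along the kinds of energy for that same saddle point. With zero-point energy counted in, the step has a 2.3 kcal/mol barrier at ωB97M-V/def2-TZVP//B3LYP-D3(BJ)/def2-SVP in the gas phase, in electronic energy with zero-point energy, above the reactant at its lowest located minimum. The enthalpy of activation is the enthalpy change in going from the reactant to the saddle point at constant pressure. For that quantity, the step has a 1.8 kcal/mol barrier at ωB97M-V/def2-TZVP//B3LYP-D3(BJ)/def2-SVP in the gas phase, in enthalpy, above the reactant at its lowest located minimum. Moving on to free energy, the harmonic treatment brings a 3.2 kcal/mol barrier at ωB97M-V/def2-TZVP//B3LYP-D3(BJ)/def2-SVP in the gas phase, in free energy (harmonic, 1 atm), above the reactant at its lowest located minimum. Treating the low modes separately brings a 2.8 kcal/mol barrier at ωB97M-V/def2-TZVP//B3LYP-D3(BJ)/def2-SVP in the gas phase, in free energy (low modes after Grimme, 1 atm), above the reactant at its lowest located minimum. The last choice is the standard state. There the harmonic treatment brings a 3.2 kcal/mol barrier at ωB97M-V/def2-TZVP//B3LYP-D3(BJ)/def2-SVP in the gas phase, in free energy (harmonic, 1 M), above the reactant at its lowest located minimum. The treatment of low modes brings a 2.8 kcal/mol barrier at ωB97M-V/def2-TZVP//B3LYP-D3(BJ)/def2-SVP in the gas phase, in free energy (low modes after Grimme, 1 M), above the reactant at its lowest located minimum.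

Now the level of theory, for the same saddle point. Keeping the structures of the saddle point and of the minima on both sides as B3LYP-D3(BJ)/def2-SVP gave them, the barrier in electronic energy above the reactant at its lowest located minimum in the gas phase is 2.7 kcal/mol at B3LYP-D3(BJ)/def2-SVP, 4.3 kcal/mol at B3LYP/6-31G(d), 2.8 kcal/mol at PBE0-D3(BJ)/def2-SVP and 2.5 kcal/mol at ωB97M-V/def2-TZVP. How far does each of the other levels stand from the one that made the geometries? With B3LYP-D3(BJ)/def2-SVP as the reference, B3LYP/6-31G(d)//B3LYP-D3(BJ)/def2-SVP gives a barrier, counted from the reactant at its lowest located minimum, that is 1.6 kcal/mol higher, in electronic energy in the gas phase. With B3LYP-D3(BJ)/def2-SVP as the reference, PBE0-D3(BJ)/def2-SVP//B3LYP-D3(BJ)/def2-SVP moves the barrier, counted from the reactant at its lowest located minimum, by no more than 0.1 kcal/mol, in electronic energy in the gas phase: the two values count as about the same.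

And where does the step lead? The ring closure shows a -62.2 kcal/mol reaction energy at B3LYP-D3(BJ)/def2-SVP in the gas phase, in electronic energy, between the minima at the two ends of the path. It also shows a -68.1 kcal/mol reaction energy at ωB97M-V/def2-TZVP//B3LYP-D3(BJ)/def2-SVP in the gas phase, in electronic energy, between the minima at the two ends of the path.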